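`COC(=O)[c:9]1[n:3][n:8][n:4](C2CC2)[n:6]1`

An ester group sits on C9 and a cyclopropyl group on N4 of the five-membered ring in `COC(=O)[c:9]1[n:3][n:8][n:4](C2CC2)[n:6]1`, and the other ring atoms are N3, N8 and N6. The reaction as drawn is `COC(=O)[c:9]1[n:3][n:8][n:4](C2CC2)[n:6]1>>COC(=O)[C:9]#[N+:6][N-:4]C1CC1.[N:3]#[N:8]`. As drawn, from left to right, this step is a loss of dinitrogen from a 2,5-disubstituted tetrazole to a nitrile imine. Two bonds break, C9-N3 and N4-N8. On the right of the drawing, C9 keeps the ester group and N4 keeps the cyclopropyl group. In `COC(=O)[C:9]#[N+:6][N-:4]C1CC1`, C9 and N6 share a triple bond, N6 bears the positive formal charge and N4 the negative one. N3 and N8 leave as `N#N`.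

The forecaster reasoned that the ester group on C9 would weaken C9-N3. It argued, mistakenly, that this bond should be the weaker of the two ring bonds, when the nitrogen-nitrogen bond N4-N8 is the weaker one. It expected C9-N3 to stretch first and N4-N8 to stay bound until the dinitrogen fragment was almost free. The forecaster pictured one concerted stage through a single transition state with no intermediate. The forecaster judged that the step would cost energy, and it concluded that the transition state should lie late and resemble the products. The barrier was expected to be typical of this fragmentation, and the ester group should lower it a little.

What follows is electronic energy at B3LYP-D3(BJ)/def2-SVP in the gas phase wherever nothing else is named, with each barrier counted from the minimum at the reactant end of the path. By bond order is meant the Wiberg bond order in the IAO basis, by charge the IAO charge. Two bonds carry the account along the path, C9-N3 and N4-N8. Look at this pair on the climb: 26% into the stretch of the path in which the bonds change, the electronic energy at B3LYP-D3(BJ)/def2-SVP in the gas phase stands at 25.7 kcal/mol above the minimum at the reactant end of the path; C9-N3 is 1.38 Å long (bond order 1.17), N4-N8 is 1.91 Å long (0.62).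

Which of the two breaking bonds changes first? The blind forecast that C9-N3 would change before N4-N8 along the path does not hold: along the path N4-N8 changes before C9-N3. N4-N8 reaches half of its change at 25% of the stretch of the path in which the bonds change, and C9-N3 reaches half of its change at 64% of that stretch.

Where does the transition state lie, and how do C9-N3 and N4-N8 stand there? The transition state lies at 70% of that stretch. At C9-N3 and N4-N8, 70% into the stretch of the path in which the bonds change, the electronic energy at B3LYP-D3(BJ)/def2-SVP in the gas phase stands at 40.0 kcal/mol above the minimum at the reactant end of the path; C9-N3 is 1.80 Å long (bond order 0.49), N4-N8 is 2.35 Å long (0.21). How far have the two breaking bonds travelled by then? The blind forecast that the transition state would be late holds: the two breaking bonds have made 74% of their change in bond order at the transition state, on average: by that measure (under 40% early, over 60% late) it is late; where it lies on the way, in per cent of the stretch, is another measure.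

How high is the climb? The calculation gives a barrier in electronic energy above the minimum at the reactant end of the path at ωB97M-V/def2-TZVP//B3LYP-D3(BJ)/def2-SVP in the gas phase that comes to 48.4 kcal/mol. The path's own profile has a barrier in electronic energy above the minimum at the reactant end of the path at B3LYP-D3(BJ)/def2-SVP in the gas phase that comes to 40.0 kcal/mol. The blind forecast of 38.0 kcal/mol for the barrier in electronic energy above the minimum at the reactant end of the path at B3LYP-D3(BJ)/def2-SVP in the gas phase was 2.0 kcal/mol too low, which counts as a hit.

On the form of the path: the blind forecast that the path would run in one stage does not hold: the path runs in two stages through a single transition state, with no minimum between them.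

C9-N3 and N4-N8 are the bonds to read once more: 99% into the stretch of the path in which the bonds change, the electronic energy at B3LYP-D3(BJ)/def2-SVP in the gas phase stands at 30.0 kcal/mol above the minimum at the reactant end of the path; C9-N3 is 2.36 Å long (bond order 0.08), N4-N8 is 2.55 Å long (0.06). The point at 99% of that stretch is not the path's end: its energy stands 11.4 kcal/mol above the minimum at the product end of the path. The step has an 18.6 kcal/mol reaction energy in electronic energy between the minima at the two ends of the path at B3LYP-D3(BJ)/def2-SVP in the gas phase.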